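As drawn, the diene `Cl[C:8]1=[CH:6][CH:5]=[CH:9]CC1` is a six-membered ring whose terminus C8 bears a chlorine atom, while its other terminus C9 bears only hydrogen and a ring methylene group. In the dienophile `[CH2:3]=[CH:2]C(N)=O`, C2 carries the primary amide group and C3 is an unsubstituted methylene end. The bonds C8-C2 and C9-C3 form, giving the bicyclic product `NC(=O)[C@H]1C[C@H]2C=C[C@]1(Cl)CC2`, with chlorine at a bridgehead. The transition state is endo, and its reacting atoms make a ring of six.

The forecaster reasoned that the ring keeps the diene ready for addition, so that it would pay no conformational price. It thought that the chlorine would shift the diene's reactivity neither way by much, and that the amide group should help the dienophile without making it very reactive. The product was expected to be well below the reactants, since two pi bonds would be traded for two sigma bonds.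

For the energies that follow, the level is ωB97M-V/def2-TZVP//B3LYP-D3(BJ)/def2-SVP in the gas phase and the energies are given in electronic energy, unless something else is named; a barrier is counted from the separated molecules. At the saddle point the calculation gives a 16.4 kcal/mol barrier in electronic energy above the separated molecules at ωB97M-V/def2-TZVP//B3LYP-D3(BJ)/def2-SVP in the gas phase. On the height of this climb, the blind forecast of 20.0 kcal/mol for the barrier in electronic energy above the separated molecules at ωB97M-V/def2-TZVP//B3LYP-D3(BJ)/def2-SVP in the gas phase lies 3.6 kcal/mol over the calculated value. The blind forecast of -35.0 kcal/mol for the reaction energy in electronic energy between the separate, relaxed molecules of the two sides at ωB97M-V/def2-TZVP//B3LYP-D3(BJ)/def2-SVP in the gas phase lies 3.5 kcal/mol over the calculated value.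

The same saddle point can be quoted in other kinds of energy. Zero-point energy is the vibrational energy that a molecule keeps even in its lowest vibrational state. With it included, one obtains an 18.5 kcal/mol barrier in electronic energy with zero-point energy above the separated molecules at ωB97M-V/def2-TZVP//B3LYP-D3(BJ)/def2-SVP in the gas phase. The enthalpy version is a 17.5 kcal/mol barrier in enthalpy above the separated molecules at ωB97M-V/def2-TZVP//B3LYP-D3(BJ)/def2-SVP in the gas phase. Next comes a 32.5 kcal/mol barrier in free energy (harmonic, 1 atm) above the separated molecules at ωB97M-V/def2-TZVP//B3LYP-D3(BJ)/def2-SVP in the gas phase. Treating the low modes differently yields a 32.8 kcal/mol barrier in free energy (low modes after Grimme, 1 atm) above the separated molecules at ωB97M-V/def2-TZVP//B3LYP-D3(BJ)/def2-SVP in the gas phase, and the other standard state yields a 30.9 kcal/mol barrier in free energy (low modes after Grimme, 1 M) above the separated molecules at ωB97M-V/def2-TZVP//B3LYP-D3(BJ)/def2-SVP in the gas phase.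

Turning to the level of theory, with the saddle point and the minima on both sides kept as optimised at B3LYP-D3(BJ)/def2-SVP, the barrier in electronic energy above the separated molecules in the gas phase comes to 8.7 kcal/mol at B3LYP-D3(BJ)/def2-SVP, 21.6 kcal/mol at B3LYP/6-31G(d), 13.2 kcal/mol at M06-2X/6-311+G(d,p), 16.6 kcal/mol at ωB97X-D/6-311+G(d,p) and 16.4 kcal/mol at ωB97M-V/def2-TZVP. Against the geometry's own level the spread is seen in the shifts: set against B3LYP-D3(BJ)/def2-SVP, B3LYP/6-31G(d)//B3LYP-D3(BJ)/def2-SVP raises the barrier, counted from the separated molecules, by 12.9 kcal/mol, both in electronic energy in the gas phase. Continuum solvent comes last. For acetonitrile, going from the gas phase to the SMD (solvation model based on density) continuum model of acetonitrile at B3LYP-D3(BJ)/def2-SVP, in electronic energy, raises the barrier, counted from the separated molecules, by 2.5 kcal/mol. For toluene, going from the gas phase to the SMD (solvation model based on density) continuum model of toluene at B3LYP-D3(BJ)/def2-SVP, in electronic energy, raises the barrier, counted from the separated molecules, by 2.1 kcal/mol.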